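`CC[C:1]#[N+:7][CH2-:2].C[C:9]#[C:8]Br`

What sits at the reacting atoms? You find an ethyl group on C1, two hydrogens on C2, a methyl group on C9 and a bromine on C8, all to be read from `CC[C:1]#[N+:7][CH2-:2].C[C:9]#[C:8]Br>>CC[C:1]1=[N:7][CH2:2][C:8](Br)=[C:9]1C`. As drawn, from left to right, this step is a 1,3-dipolar cycloaddition of a nitrile ylide to an alkyne. Now take each molecule in turn. On the left, `CC[C:1]#[N+:7][CH2-:2]` is the ylide: C1 is triply bonded to N7, N7 bears a formal plus charge and is bonded to C2, and C2 bears a formal minus charge. Beside it, you have `C[C:9]#[C:8]Br`, the alkyne, with its triple bond between C9 and C8. What stands on the right? You see `CC[C:1]1=[N:7][CH2:2][C:8](Br)=[C:9]1C`, a neutral ring of five atoms: C1, N7, C2, C8 and C9. Which bonds are new? C1-C9 forms and C2-C8 forms. Which bonds are gone? None is gone. C9-C8 drops to a double bond, and the carbon-nitrogen triple bond becomes a double bond. The comparison is of electronic energies in the gas phase; both levels are run on one set of geometries, from B3LYP-D3(BJ)/def2-SVP; each reaction energy is taken between the separate, relaxed molecules of the two sides. For this step the calculation gives a reaction energy of -91.4 kcal/mol at B3LYP/def2-SVP and of -99.1 kcal/mol at B3LYP-D3(BJ)/def2-SVP; that is a shift of -7.7 kcal/mol. In this class, with 296 steps counted, the shift has its median at -7.3 kcal/mol; -9.4 kcal/mol to -5.8 kcal/mol holds eight of ten; among those counted, this step lies inside that span. For a further step in this class, its reaction energy at B3LYP/def2-SVP less 7.3 kcal/mol stands for the one at B3LYP-D3(BJ)/def2-SVP, give or take 2.1 kcal/mol, that span's farthest reach from its median; such a margin covers the move from one level to the other and says nothing of the error left at the second. Applied to this step, the rule turns -91.4 kcal/mol into -98.7 kcal/mol (less 7.3 kcal/mol); at B3LYP-D3(BJ)/def2-SVP the calculation gives -99.1 kcal/mol; the two values lie 0.4 kcal/mol apart, inside the margin.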